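Which bonds form and which break? `CC(C)(C)C(=O)[N:12]=[O:9].[OH2:7]>>CC(C)(C)C(=O)[N:12]([OH:9])[OH:7]` is the first reaction. N12-O7 forms, O9-H7 forms, and O7-H7 breaks. N12-O9 drops to a single bond. That is the whole list: two new bonds, one lost bond, one double bond turned single.

Now the molecules. `CC(C)(C)C(=O)[N:12]=[O:9]` has a tert-butyl group on a carbonyl carbon. That carbonyl carbon also carries the nitroso group, nitrogen N12 double-bonded to oxygen O9. N12 has two neighbours at the start, the carbonyl carbon and O9. The partner is water, `[OH2:7]`: oxygen O7 with two hydrogens, of which H7 is the one that moves. Water adds across the nitroso double bond. O7 goes onto N12 and keeps its unnamed hydrogen, and H7 goes onto O9. N12, O9, H7 and O7 are the reacting atoms, and at the saddle point they form a ring of four. In the product `CC(C)(C)C(=O)[N:12]([OH:9])[OH:7]` N12 has three neighbours: the carbonyl carbon and two hydroxyl oxygens, O9 with the former H7 and O7 with its old hydrogen. New at the end are two hydroxyl groups on one nitrogen. Gone are the nitroso double bond and the free water molecule. The tert-butyl group and the carbonyl group are drawn alike on both sides. Hydrogen count, to be used further down: nine carbon-hydrogen bonds in the tert-butyl group, two oxygen-hydrogen bonds in the water molecule, none on the nitroso group.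

`N[CH:6]=[CH2:1].C#[C:11][NH2:10]>>C#[C:11][CH2:1][CH:6](N)[NH2:10]` is the second reaction. C1-C11 forms, C6-N10 forms, and N10-C11 breaks. C6-C1 drops to a single bond. Again there are two new bonds, one lost bond and one double bond turned single. `N[CH:6]=[CH2:1]` is an enamine. It has a carbon-carbon double bond between the methylene end C1 and C6, and C6 bears an amino group and one hydrogen. `C#[C:11][NH2:10]` is an ynamine: a carbon-carbon triple bond with a hydrogen on the far carbon and the amino nitrogen N10 on C11. The ynamine is cut between its amino group and its alkyne, and the two parts add across the enamine double bond. The ethynyl carbon C11 goes onto C1, and the amino nitrogen N10 goes onto C6. C1, C6, N10 and C11 are the reacting atoms, and at the saddle point they form a ring of four. In the product `C#[C:11][CH2:1][CH:6](N)[NH2:10]` C6 bears two amino groups, the old one and N10, plus its hydrogen. C1 is a methylene group between C6 and C11, and the triple bond is still there with its terminal hydrogen. Hydrogen count: three carbon-hydrogen and two nitrogen-hydrogen bonds in the enamine, one carbon-hydrogen and two nitrogen-hydrogen bonds in the ynamine. Every one of them is drawn on its old atom in the product.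

Alike, read off the drawings: each reaction adds a single bond of one partner across a double bond of the other. Each has two bonds that form and one that breaks. Each has four reacting atoms in a ring at the saddle point. Each product puts two like groups on one atom, two hydroxyl groups on a nitrogen or two amino groups on a carbon.

Not alike: the double bond is nitrogen-oxygen in one case and carbon-carbon in the other. The bond that is cut is an oxygen-hydrogen bond of the water molecule in one case and the carbon-nitrogen bond of the ynamine in the other. What moves over in the water addition is a bare hydrogen, H7. What moves over in the ynamine case is a whole ethynyl group, attached through C11. A carbonyl and a tert-butyl group look on in one reaction. A triple bond and an extra amino group look on in the other. The elements, the groups and the atom counts all differ between the two drawings.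

Sorting the pair by what takes part, in the first reaction a hydrogen is among the atoms whose bonds form or break, in the second reaction none is; both start from two molecules and end as one.

Each barrier is counted from the separated molecules; all stand at ωB97M-V/def2-TZVP on geometries from B3LYP-D3(BJ)/def2-SVP in the gas phase. A frequency calculation at B3LYP-D3(BJ)/def2-SVP gives the zero-point and thermal terms; the temperature is 298.15 K. For the first reaction, in kcal/mol: 40.3 in electronic energy, 41.2 with zero-point energy, 39.2 as an enthalpy, 52.2 as a free energy (harmonic, 1 atm), 50.0 as a free energy (low modes after Grimme, 1 M). The barrier of the second reaction, kind by kind, in kcal/mol: 39.6 (electronic energy), 42.3 (with zero-point energy), 40.7 (enthalpy), 54.1 (free energy, harmonic, 1 atm), 52.4 (free energy, low modes after Grimme, 1 M). Moving the standard state from 1 atm to 1 M lowers both free-energy barriers by 1.9 kcal/mol at 298.15 K (RT ln 24.46): in each reaction two molecules become one saddle point. Apart from the standard state, the last step moves the first reaction's barrier by -0.3 and the second's by +0.2 kcal/mol: the low modes' treatment after Grimme.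

In the calculation on the water addition, with H7 going from O7 to O9, +0.9 kcal/mol is the first reaction's zero-point step; the 241 reactions from two molecules, where a hydrogen goes from oxygen to oxygen, have a median of +0.1, with the first tenth at -1.2 and the last at +1.2 kcal/mol: it lies between the two tenths. For the amino and ethynyl addition across the enamine, with its ring of C1, C6, N10 and C11, +2.7 kcal/mol is the second reaction's zero-point step; the 346 reactions from two molecules with no hydrogen among the atoms whose bonds form or break, whose changing bonds close a ring of four, have a median of +1.3, with the first tenth at +0.5 and the last at +2.3 kcal/mol: it lies above the last. Side by side, water addition and ethynyl transfer, zero-point energy shifts the first reaction's barrier by +0.9 and the second reaction's by +2.7 kcal/mol; 1.8 kcal/mol lies between the two steps, and the lower one is the first reaction's. With O7-H7 the bond that breaks within the water molecule, above 2,500 cm-1 the first reaction has eleven modes in the two separate molecules and ten at the saddle point, the second eight and eight; in both the first count equals the number of bonds to hydrogen atoms; the first reaction has one such mode fewer at its saddle point and one bond to hydrogen that breaks, O7-H7; the second reaction has none fewer and none that breaks. Both additions were split the same way in the calculation, and the modes above 2,500 cm-1 move the first reaction's barrier by -6.2 and the second's by -1.3 kcal/mol: the first reaction's part is the lower by 4.9 kcal/mol; all other modes together move the first's by +7.1 and the second's by +4.0 kcal/mol. On the water side, in the first reaction all other modes together give more than the modes above 2,500 cm-1 take. Taking my pair, one addition that moves a hydrogen and one that moves a carbon group, the zero-point step is the lower where a hydrogen is among the atoms whose bonds form or break, as in 72 of 100 pairs of this kind. Last, nitroso plus water against enamine plus ynamine: in electronic energy the two barriers lie within 1.0 kcal/mol of each other; in free energy (low modes after Grimme, 1 M) the second reaction's is the higher by 2.4 kcal/mol.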